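The groups at the reacting atoms can be read straight off the drawing: `CCC(=O)[C:8](=[O:2])[CH:10]=[C:5]=[O:1].[CH2:3]=[O:9]>>CCC(=O)[C:8]1=[CH:10][C:5](=[O:1])[O:9][CH2:3][O:2]1`.

As drawn, from left to right, this step is a [4+2] cycloaddition of an alpha-oxoketene with a carbonyl compound to a 1,3-dioxin-4-one.

The larger molecule on the left ends in a ketene unit, with O1 at its outer end and C5 as its central carbon. C10, which bears one hydrogen, links C5 to C8. C8 is a ketone carbon with O2 as its oxygen, and it also bears a propanoyl group, so a second ketone sits right next to the reacting atoms. The smaller molecule on the left is formaldehyde, with C3 as its carbon and O9 as its oxygen; C3 bears two hydrogens and no other group. The right side shows one molecule, built on a ring of six atoms: C8, C10, C5, O9, C3 and O2. Two new bonds appear. O2-C3 forms between the ketone oxygen and the formaldehyde carbon, and C5-O9 forms between the ketene carbon and the formaldehyde oxygen. As drawn, no pair of atoms comes apart, but three double bonds are gone: O2-C8, C3-O9 and C10-C5 each drop to a single bond. C8-C10 rises to a double bond, and the propanoyl group now sits on this ring alkene. In the product, C3 is a methylene carbon between O2 and O9, and C5 is the carbonyl carbon of a cyclic ester.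

Both reaction energies are differences between the separate, relaxed molecules of the two sides, product side less reactant side; energies, geometries and harmonic frequencies alike come from B3LYP-D3(BJ)/def2-SVP, gas phase; throughout this class two molecules become one; each species counts as an ideal gas at 1 atm, 298.15 K.

The electronic reaction energy of this step, -31.2 kcal/mol, becomes -12.6 kcal/mol in free energy: the correction amounts to +18.6 kcal/mol.

Two molecules end as one, so free motion has turned into vibration: the entropy term alone comes to +14.0 kcal/mol; beside the entropy term stands +4.6 kcal/mol of zero-point energy and thermal enthalpy.

Class aside, over 22,021 computed steps in which two molecules become one, none larger than 28 non-hydrogen atoms, around a median of +18.1 kcal/mol, four in five of the corrections lie from +16.1 kcal/mol to +19.7 kcal/mol; where no class is known, add 18.1 kcal/mol to the electronic reaction energy and keep a margin of 2.0 kcal/mol. That margin comes from the classes counted, most of them cycloadditions, and does not hold for every class: many steps that join two molecules add only about 15 kcal/mol.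

Narrowed to this class (473 counted steps) the median correction is +19.7 kcal/mol and four in five fall between +18.8 kcal/mol and +20.5 kcal/mol; this step lies under that range.

The class's rule gives a further step's reaction energy in free energy as its electronic reaction energy plus 19.7 kcal/mol, give or take 0.9 kcal/mol, that range's farthest reach from its median; the two margins come from how far the corrections scatter; the error of the level itself is in neither.

For this step the count of molecules alone leads to -13.1 kcal/mol, the calculation to -12.6 kcal/mol: a gap of 0.5 kcal/mol, inside the count's margin of 2.0 kcal/mol.

By the class's rule the estimate is -31.2 kcal/mol plus 19.7 kcal/mol, or -11.5 kcal/mol: a gap of 1.1 kcal/mol to the computed -12.6 kcal/mol, outside that rule's margin of 0.9 kcal/mol; here the coarser rule comes nearer.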